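I start where the forecaster started, with the drawing alone: `CCCc1cn[c:9]([N:5]=[N+:7]=[N-:2])[n:6]c1>>CCCc1cn[c:9]2[n:5][n:7][n:2][n:6]2c1`. The forecaster thought of a ring nitrogen reaching for the terminal nitrogen of an azide. I read the same atoms. The chain N5, N7, N2 hangs on C9. N6 is a ring atom bonded to C9. N2 is the end of the chain. The drawn change is one new bond, N6-N2. No bond breaks in the drawing. The product on the right has a five-membered ring fused to the six-membered one. The propyl chain carries no label, and I leave it alone.

The step drawn here, read from left to right, is an azide-tetrazole ring closure.

I follow the forecaster's reasoning now. The forecaster pictured the azide turning until N2 lay over the lone pair of N6. It reasoned that N6 would then attack N2 close to the ring plane. The forecaster assumed that the azide would have to bend at N7 as the ring closed. It judged that this bending should be the main cost, along with the loss of stabilisation within the azide. The forecaster expected the new conjugated ring to pay part of that cost back. The forecaster concluded that these two terms should fix the height of the barrier. The forecaster reasoned that the forming N6-N2 distance should lie midway between a nonbonded contact and the final single bond. The forecaster expected a central transition state, neither reactant-like nor product-like.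

I leave the reasoning there and turn to the calculation. Energy comes first, and the level is ωB97M-V/def2-TZVP//B3LYP-D3(BJ)/def2-SVP in the gas phase, the energies are given in electronic energy and a barrier is counted from the minimum at the reactant end of the path, unless something else is named. How high is the climb? The calculation gives a 23.9 kcal/mol barrier at ωB97M-V/def2-TZVP//B3LYP-D3(BJ)/def2-SVP in the gas phase, in electronic energy, above the minimum at the reactant end of the path. The blind forecast of 21.0 kcal/mol for the barrier in electronic energy above the minimum at the reactant end of the path at ωB97M-V/def2-TZVP//B3LYP-D3(BJ)/def2-SVP in the gas phase turned out 2.9 kcal/mol too low. Next comes a reaction energy of 0.3 kcal/mol at ωB97M-V/def2-TZVP//B3LYP-D3(BJ)/def2-SVP in the gas phase, in electronic energy, between the minima at the two ends of the path. How many stages are there? The path has a single stage.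

Now the bond that this step is about. The optimised saddle point has N6-N2 measuring 1.94 Å at the transition state. The forecast of 1.98 Å for N6-N2 turned out 0.04 Å too long, which counts as a hit. The closed ring has N6-N2 measuring 1.35 Å at the product end of the path.

I want the electrons next. I need a convention for them, and charges are IAO charges and bond orders are Wiberg bond orders in the IAO basis, at B3LYP-D3(BJ)/def2-SVP. I take the two atoms of the new bond. On the ring side I note -0.33 e on N6 at the reactant end of the path against -0.19 e on N6 at the transition state. At the chain end I note -0.13 e on N2 at the reactant end of the path against -0.07 e on N2 at the transition state.

How far have the bonds come? I read an N6-N2 bond order of 0.47, a C9-N5 bond order of 1.20 and an N7-N2 bond order of 2.07. N6-N2 has made 39% of its change in bond order. The blind forecast that the transition state would be central does not hold: the saddle point is early.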